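`O=[N+]([O-])c1cc[c:5]([N+:4]#[C-:2])cc1`

Two groups sit on the benzene ring of the reactant, para to each other: a nitro group and an isocyano group, the latter attached at the reacting ring carbon C5, as drawn in `O=[N+]([O-])c1cc[c:5]([N+:4]#[C-:2])cc1>>O=[N+]([O-])c1cc[c:5]([C:2]#[N:4])cc1`. As drawn, from left to right, this step is a rearrangement of an isocyanide to a nitrile. The reactant is para-nitrophenyl isocyanide and the product is para-nitrobenzonitrile. C5 is a ring carbon with no hydrogen of its own, and each of its two ring neighbours carries one hydrogen. In the reactant, C5 is bonded to N4, and N4 is joined by a triple bond to the terminal carbon C2. As drawn, N4 bears a formal positive charge and C2 a formal negative charge, and C2 carries no further substituent. In the product, the chain from the ring runs the other way round: C5 is bonded to C2, and C2 is joined by a triple bond to the terminal nitrogen N4, and neither of these two atoms bears a formal charge. The new bond C5-C2 forms at the ring carbon, and C5-N4 breaks, which leaves N4 bonded to C2 alone. All energies are electronic energies in the gas phase; reaction energies are differences between the reactant and the product, each at its lowest located minimum; the geometries come from B3LYP-D3(BJ)/def2-SVP and stay the same at both levels. This step's reaction energy is -18.7 kcal/mol at B3LYP-D3(BJ)/def2-SVP and -19.0 kcal/mol at ωB97M-V/def2-TZVP; the shift is -0.3 kcal/mol. Among the 192 steps counted for this class, the median shift is -0.5 kcal/mol and eight of ten fall between -0.6 kcal/mol and -0.3 kcal/mol; among those counted, this step lies at the upper end of that span. For a further step of this class, its reaction energy at B3LYP-D3(BJ)/def2-SVP less 0.5 kcal/mol stands for the one at ωB97M-V/def2-TZVP; 0.2 kcal/mol is the margin, as far as that span reaches from the median; the margin is on the shift between the two levels alone, not on how accurate either level is. On this step: -18.7 kcal/mol less 0.5 kcal/mol gives -19.2 kcal/mol; at ωB97M-V/def2-TZVP the calculation gives -19.0 kcal/mol; the difference, 0.2 kcal/mol, is inside the margin.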